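In the reaction `CC(C)[C:5]1=[CH:8][C@@H:9]2[CH2:2][CH2:4][C@H:11]1[C:10](C#N)=[C:1]2C#N>>CC(C)[c:5]1[cH:8][cH:9][c:1](C#N)[c:10](C#N)[cH:11]1.[CH2:2]=[CH2:4]`, two cyano groups and an isopropyl group stand on carbons next to the reacting atoms. As drawn, from left to right, this step is a retro-Diels-Alder loss of an alkene from a bicyclooctadiene to an arene. The reactant is the bicyclooctadiene `CC(C)[C:5]1=[CH:8][C@@H:9]2[CH2:2][CH2:4][C@H:11]1[C:10](C#N)=[C:1]2C#N`, with two bridgehead carbons, C9 and C11, each bearing one hydrogen. Three two-carbon bridges join these bridgeheads. One bridge, C4-C2, is saturated and consists of two methylene carbons, with C2 attached to C9 and C4 attached to C11. Another, C10-C1, is a double bond with one cyano group on each of its carbons; C1 is attached to C9 and C10 to C11. The remaining bridge, C8-C5, is also a double bond: C8 carries one hydrogen and is attached to C9, whereas C5 carries the isopropyl group and is attached to C11. Two molecules stand on the product side. One is ethene, `[CH2:2]=[CH2:4]`, made up of C2 and C4. The other is the arene `CC(C)[c:5]1[cH:8][cH:9][c:1](C#N)[c:10](C#N)[cH:11]1`, a benzene ring of C5, C8, C9, C1, C10 and C11, with its cyano groups on the neighbouring carbons C1 and C10; C11 alone separates C10 from C5, the carbon with the isopropyl group. Two bonds break, C9-C2 and C11-C4, and no bond forms between atoms that are apart in the reactant. C4-C2 rises to a double bond. The bonds C9-C8, C9-C1, C5-C11 and C11-C10, drawn single in the reactant, and C8-C5 and C10-C1, drawn double there, are all ring bonds of the arene, drawn alike. Electronic energies in the gas phase are used throughout; both levels are run on one set of geometries, from B3LYP-D3(BJ)/def2-SVP; by reaction energy is meant the difference between the separate, relaxed molecules of the two sides. The reaction energy of this step is 4.2 kcal/mol at M06-2X/def2-TZVP, 7.1 kcal/mol at ωB97M-V/def2-TZVP: a shift of +2.9 kcal/mol. Among the 149 steps counted for this class, the shift has its median at +3.3 kcal/mol; +2.9 kcal/mol to +3.8 kcal/mol holds eight of ten; this step, one of those counted, lies at the lower end of that span. As to a further step of the class, the class's rule gives its reaction energy at ωB97M-V/def2-TZVP as the one at M06-2X/def2-TZVP plus 3.3 kcal/mol; the margin is 0.5 kcal/mol, that span's farthest reach from its median; the margin is on the shift between the two levels alone, not on how accurate either level is. For this step the rule yields 4.2 kcal/mol plus 3.3 kcal/mol, that is 7.5 kcal/mol, where ωB97M-V/def2-TZVP gives 7.1 kcal/mol; 0.4 kcal/mol apart, inside the margin.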